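`[CH2:4]=[CH2:3].C[C:7](=[O:6])[O:2][OH:10]>>[CH2:4]1[CH2:3][O:10]1.C[C:7]([OH:6])=[O:2]`

`FC(F)(F)C(F)(F)[CH:3]=[CH2:4].C[C:7](=[O:6])[O:2][OH:10]>>FC(F)(F)C(F)(F)[C@@H:3]1[CH2:4][O:10]1.C[C:7]([OH:6])=[O:2]`

Each of the two reactions drawn here, read from left to right, is an epoxidation of an alkene by a peracid (the Prilezhaev reaction).

Single change between the two: where the hydrogen member has a hydrogen on C3, the pentafluoroethyl member has a pentafluoroethyl group, a difluoromethylene carbon capped by a trifluoromethyl group. C3 is itself a reacting atom: the group sits directly on an atom that gains a bond. In the hydrogen member the alkene is ethene, with C3 and C4 both methylene carbons; in the pentafluoroethyl member C4 is the methylene end and C3 the substituted end. The other reactant is peracetic acid in both: a methyl group on the carbonyl carbon C7, O6 as the carbonyl oxygen, and the chain O2, O10, H10 hanging off C7. Bond changes, the same for both members: C4-O10 and C3-O10 form, O10-O2 and O10-H10 break, and H10-O6 forms. C4-C3 drops to a single bond, O2-C7 rises to a double bond, and C7-O6 drops to a single bond. One product is an epoxide, a three-membered ring of two carbons and one oxygen, unsubstituted in the hydrogen member and carrying the pentafluoroethyl group in the pentafluoroethyl member. The other product is acetic acid, with O2 as its carbonyl oxygen and the former H10 on O6.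

A gap is called only where it is larger than 1.0 kcal/mol; both members' barriers are counted from the separated molecules; electronic energy and the gas phase hold for every barrier here; no structure is optimised anew for either level: the geometries are those of B3LYP-D3(BJ)/def2-SVP. At B3LYP-D3(BJ)/def2-SVP the barrier is 16.0 kcal/mol for the hydrogen member and 17.9 kcal/mol for the pentafluoroethyl member; the gap is 1.9 kcal/mol, and the lower barrier is the hydrogen member's. The barriers at B3LYP-D3(BJ)/def2-TZVP are 16.5 kcal/mol for the hydrogen member and 20.6 kcal/mol for the pentafluoroethyl member; between the two lies a gap of 4.1 kcal/mol, the hydrogen member being the lower. Between B3LYP-D3(BJ)/def2-SVP and B3LYP-D3(BJ)/def2-TZVP the two barriers move by +0.5 kcal/mol (the hydrogen member) and +2.7 kcal/mol (the pentafluoroethyl member); taken as the pentafluoroethyl member's barrier less the hydrogen member's, the gap is +1.9 kcal/mol at B3LYP-D3(BJ)/def2-SVP and +4.1 kcal/mol at B3LYP-D3(BJ)/def2-TZVP, a move of 2.2 kcal/mol. With 551 pairs of 404 reactions of this class counted, a barrier's move has a median size of 1.8 kcal/mol, a gap's move one of 0.5 kcal/mol, and eight of ten gaps move by no more than 1.0 kcal/mol; counted over the 390 pairs whose gap is called at B3LYP-D3(BJ)/def2-SVP: the same order at B3LYP-D3(BJ)/def2-TZVP in 355, the other order in none, too close to call in 35; the count holds this pair too. Should a further pair of this class come up, the gap at B3LYP-D3(BJ)/def2-TZVP is estimated as the gap at B3LYP-D3(BJ)/def2-SVP, plus or minus 1.0 kcal/mol in eight cases of ten; a single barrier is another matter: its median move, 1.8 kcal/mol, is at least twice the gap's, 0.5 kcal/mol; these numbers are on the change of level alone, not on how true either level is. Here the gap moves by 2.2 kcal/mol and so lies beyond the 1.0 kcal/mol that eight of ten keep; and the order stands: the lower barrier is the hydrogen member's at B3LYP-D3(BJ)/def2-SVP and at B3LYP-D3(BJ)/def2-TZVP.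

How often such an estimate holds was counted on some computed cases of the class; for further cases it may hold less often.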